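Bonds to make and break, starting from `[CH:9]#[N+:3][CH2-:7]` and `COC[C:8]1=[CH:1]CCC1`. C9, the carbon with one hydrogen, and C7, the methylene end, sit at the two ends of the chain C9, N3, C7, and each has to take on a new carbon-carbon bond. C1 and C8 are the two carbons of the ring double bond, so C1-C8 drops to a single bond whichever way the partners meet, while C9-N3 drops from a triple to a double bond. C8 carries the methoxymethyl group and no hydrogen, C1 carries one hydrogen. The chain ends differ and the ring carbons differ, so two pairings are open.

Path 2 pairs C9 with C1 and C7 with C8: `[CH:9]#[N+:3][CH2-:7].COC[C:8]1=[CH:1]CCC1>>COC[C@@:8]12CCC[C@@H:1]1[CH:9]=[N:3][CH2:7]2`. There C9-C1 and C7-C8 form. Path 1 swaps the partners: `[CH:9]#[N+:3][CH2-:7].COC[C:8]1=[CH:1]CCC1>>COC[C@:8]12CCC[C@H:1]1[CH2:7][N:3]=[CH:9]2`. There C9-C8 and C7-C1 form. Each product, `COC[C@@:8]12CCC[C@@H:1]1[CH:9]=[N:3][CH2:7]2` on path 2 and `COC[C@@:8]12[CH:9]=[N:3][CH2:7][C@@H:1]1CCC2` on path 1, is drawn with two five-membered rings sharing one bond. In the product of path 2, C8 is bonded to C7, the methylene carbon; in the product of path 1, C8 is bonded to C9, the carbon double-bonded to nitrogen.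

Open questions for myself: how far has each new bond come at each transition state? How high is each barrier, and is there a gap between the two paths? What, if anything, sets the two transition states apart?

Start with the new bonds. By bond order is meant the Wiberg bond order in the IAO basis, by charge the IAO charge, at B3LYP-D3(BJ)/def2-SVP. Take path 2. C9-C1 has made 25% of its change in bond order at the transition state of path 2, and C7-C8 has made 23% of its change in bond order. Now the other pairing. C9-C8 has made 23% of its change in bond order at the transition state of path 1, and C7-C1 has made 25% of its change in bond order.

Next, the height of each transition state. Here the level is ωB97M-V/def2-TZVP//B3LYP-D3(BJ)/def2-SVP in the gas phase, energies are told in electronic energy and a barrier is measured from the separated molecules, save where something else is named. For the climb on each path, the barrier in electronic energy above the separated molecules at ωB97M-V/def2-TZVP//B3LYP-D3(BJ)/def2-SVP in the gas phase on path 2, 8.5 kcal/mol, and that on path 1, 8.3 kcal/mol, are about the same. Side by side, the barrier in electronic energy above the separated molecules at ωB97M-V/def2-TZVP//B3LYP-D3(BJ)/def2-SVP in the gas phase of path 1 and that of path 2 lie 0.2 kcal/mol apart, which counts as about the same. For the fork, path 1 and path 2 lie too close to name a winner.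

And the product end of each path? The reaction energy in electronic energy between the separate, relaxed molecules of the two sides at ωB97M-V/def2-TZVP//B3LYP-D3(BJ)/def2-SVP in the gas phase on path 2, -78.0 kcal/mol, and that on path 1, -77.2 kcal/mol, are about the same.

Now the transition states themselves: where do they sit along the path? The transition state is early in both paths. Within each path, do the two new bonds keep pace? At the transition state of path 2, C9-C1 and C7-C8 are about equally far along, and C7-C1 and C9-C8 are about equally far along at the transition state of path 1.

For the ends of the chain, the two paths are about the same in the charge on C9 and the charge on C7, all at the transition state. That leaves the ring carbons, whose partners swap between the paths. C1 meets C9 on path 2 and C7 on path 1, while C8 meets C7 on path 2 and C9 on path 1. Path 2 has C1 with a charge of -0.14 e at the transition state of path 2 and C8 with a charge of -0.05 e. Path 1 has C1 with a charge of -0.18 e at the transition state of path 1 and C8 with a charge of -0.01 e.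

One more pair of barriers belongs in these notes. The barrier in electronic energy above the separated molecules at B3LYP-D3(BJ)/def2-SVP in the gas phase on path 2, 5.4 kcal/mol, and that on path 1, 5.2 kcal/mol, are about the same.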